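Let us start with what is drawn. The reactant `C=[C:4]1[C:3](=O)[O:5][C@H:6]1C` is a ring of four atoms: C3, C4, C6 and O5. C3 carries a carbonyl oxygen outside the ring, C4 carries a methylene group through a double bond that also lies outside the ring, and C6 carries a methyl group and a hydrogen. O5 links C3 to C6.

On the other side of the arrow we have `C=[C:4]=[CH:6]C` and `O=[C:3]=[O:5]`. Reading one side against the other, C3-C4 breaks and C6-O5 breaks. C6-C4 rises to a double bond, and C3-O5 rises to a double bond as well. The methylene group stays on C4, so C4 ends up between two double bonds, and C3 leaves with both of its oxygens. At the saddle point the reacting atoms form a ring of four atoms.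

The saddle point and the minima on both sides of it are optimised at B3LYP-D3(BJ)/def2-SVP, and every other level we bring in is a single point on those structures. What do we want to learn from this? How high is the climb out of the reactant minimum, and how far apart do the three levels place it?

Before we write any energy on the board, the convention: what follows is electronic energy at B3LYP-D3(BJ)/def2-SVP in the gas phase wherever nothing else is named, with each barrier counted from the minimum at the reactant end of the path.

Now the barriers, one level after another. In the calculation, the barrier in electronic energy above the minimum at the reactant end of the path in the gas phase, always with the saddle point and the minima on both sides as optimised at B3LYP-D3(BJ)/def2-SVP, comes to 44.4 kcal/mol at B3LYP-D3(BJ)/def2-SVP, 45.1 kcal/mol at B3LYP/def2-SVP and 49.5 kcal/mol at ωB97M-V/def2-TZVP.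

The reaction energies get their own corner of the board. The geometry's own level yields a reaction energy in electronic energy between the minima at the two ends of the path at B3LYP-D3(BJ)/def2-SVP in the gas phase that comes to -3.9 kcal/mol. Beside it we write a reaction energy in electronic energy between the minima at the two ends of the path at B3LYP/def2-SVP//B3LYP-D3(BJ)/def2-SVP in the gas phase that comes to -4.8 kcal/mol. The third entry is a reaction energy in electronic energy between the minima at the two ends of the path at ωB97M-V/def2-TZVP//B3LYP-D3(BJ)/def2-SVP in the gas phase that comes to -2.8 kcal/mol.

Then the shifts against the geometry's own level, in the same order. For the climb, going from B3LYP-D3(BJ)/def2-SVP to B3LYP/def2-SVP//B3LYP-D3(BJ)/def2-SVP, in electronic energy in the gas phase, moves the barrier, counted from the minimum at the reactant end of the path, by 0.6 kcal/mol, which counts as about the same. And for the third level, going from B3LYP-D3(BJ)/def2-SVP to ωB97M-V/def2-TZVP//B3LYP-D3(BJ)/def2-SVP, in electronic energy in the gas phase, raises the barrier, counted from the minimum at the reactant end of the path, by 5.1 kcal/mol.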